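A: Here is the step: `n1c(N(C(NC(C)(C)C)=O)C[CH:8]=[CH2:2])[c:7]cnc1-c1ccncc1>>c1(-c2nc[c:7]3[CH2:2][CH:8]CN(c3n2)C(NC(C)(C)C)=O)ccncc1`. C7 is a ring carbon of the pyrimidine, drawn as a radical, and its neighbouring ring carbon carries the urea nitrogen. That nitrogen also bears the allyl group, with C8 as the inner alkene carbon and C2 as the terminal methylene.

B: Which bonds change?

A: C2-C7 forms and C2-C8 becomes single. The product carries its radical on C8. As drawn, the step is a six-membered ring closure by an aryl radical onto an allyl group.

B: What would one expect from the structures alone?

A: The forecaster reasoned that the electron-poor ring would make the aryl radical eager to add to a plain alkene. It argued that trading a pi bond and a reactive radical for a sigma bond should release much energy, so the transition state should be early, with the forming bond long. The ring constraint might shorten that bond slightly. The forecaster expected the short tether to add a cost, since it would have to bend for C2 to reach the radical orbital. The urea group was thought to restrict the twisting of the allyl arm. The barrier should then exceed that of a simple addition.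

B: What are the lengths at the saddle point?

A: The optimised structure has a C2-C7 length of 2.27 Å at the saddle, with C2-C8 at 1.35 Å at the saddle. For comparison, the alkene bond shows C2-C8 measuring 1.32 Å at the path's reactant end, and the product shows C2-C8 at 1.48 Å at the product end of the path. The blind guess of 2.30 Å for C2-C7 at the saddle point is 0.03 Å longer than the calculated value.

B: What is the barrier?

A: Values are gas-phase electronic energy, counted from the path's first minimum. The source of both energies and geometries is a neural network potential named OrbMol v2. The computation gives an 8.9 kcal/mol barrier. The blind forecast of 8.5 kcal/mol for the barrier lies 0.4 kcal/mol under the calculated value. One initial conformer stands behind the barrier.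

B: Where does the step finish?

A: The closure comes with a -38.4 kcal/mol reaction energy between the minima at either end. The potential stands in for ωB97M-V in def2-TZVPD.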